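`FC(F)(F)c1cccc([N:9]=[N+:5]=[N-:4])c1.CC(=O)[C:2]#[CH:1]`

What sits on the reacting atoms? N9 of the azide carries an aryl ring, and that ring holds a trifluoromethyl group in the meta position. N4 stands at the open end of the azide chain. In the alkyne, C1 carries only hydrogen and C2 carries the acetyl group. The whole step is drawn as `FC(F)(F)c1cccc([N:9]=[N+:5]=[N-:4])c1.CC(=O)[C:2]#[CH:1]>>CC(=O)[c:2]1[n:9](-c2cccc(C(F)(F)F)c2)[n:5][n:4][cH:1]1`.

What kind of step is this? The step drawn here, read from left to right, is a 1,3-dipolar cycloaddition of an azide to an alkyne.

Which bonds are new? Two bonds form, N9-C2 and N4-C1. The product holds a five-membered ring, with the acetyl group on the ring carbon next to the aryl-bearing nitrogen.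

How hard should this be? From the structures one would expect the acetyl group to lower the empty orbital of the alkyne and make it a good partner for the filled orbital of the azide. The forecaster thought the trifluoromethyl group would dull the azide and raise the barrier a little. The forecaster reasoned that the acetyl group beside the aryl-bearing nitrogen would add some cost to this path.

What should the step deliver? Two strong sigma bonds and a new aromatic ring should outweigh the lost alkyne pi bond and the azide pi bonding. The forecaster concluded that the step should run downhill.

How high is the saddle point? Here what follows is electronic energy at ωB97M-V/def2-TZVP on geometries from B3LYP-D3(BJ)/def2-SVP in the gas phase, with each barrier counted from the complex of the two partners, wherever nothing else is named. The calculation gives a barrier that comes to 23.5 kcal/mol above the complex of the two partners, in electronic energy at ωB97M-V/def2-TZVP//B3LYP-D3(BJ)/def2-SVP in the gas phase. The blind forecast of 26.0 kcal/mol for the barrier in electronic energy above the complex of the two partners at ωB97M-V/def2-TZVP//B3LYP-D3(BJ)/def2-SVP in the gas phase was 2.5 kcal/mol too high.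

Does that figure depend on the level of theory? Four values can stand side by side: on the geometries optimised at B3LYP-D3(BJ)/def2-SVP, the saddle point's and those of the minima on both sides, the barrier in electronic energy above the complex of the two partners in the gas phase comes to 19.8 kcal/mol at B3LYP-D3(BJ)/def2-SVP, 16.9 kcal/mol at B3LYP/6-31G(d), 18.8 kcal/mol at PBE0-D3(BJ)/def2-SVP and 23.5 kcal/mol at ωB97M-V/def2-TZVP.

One comparison starts from the level of the geometry itself: from B3LYP-D3(BJ)/def2-SVP to B3LYP/6-31G(d)//B3LYP-D3(BJ)/def2-SVP the barrier, counted from the complex of the two partners, falls by 2.9 kcal/mol; both barriers are in electronic energy in the gas phase. A second comparison starts there too: from B3LYP-D3(BJ)/def2-SVP to PBE0-D3(BJ)/def2-SVP//B3LYP-D3(BJ)/def2-SVP the barrier, counted from the complex of the two partners, moves by 1.0 kcal/mol: the two values count as about the same; both barriers are in electronic energy in the gas phase.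

Does a continuum around the molecules move the barrier? The barrier, counted from the complex of the two partners, moves by 0.1 kcal/mol on the way from the gas phase into a conductor-like polarizable continuum model of acetonitrile, at B3LYP-D3(BJ)/def2-SVP, in electronic energy: the two values count as about the same. The barrier, counted from the complex of the two partners, moves by 0.1 kcal/mol on the way from the gas phase into a conductor-like polarizable continuum model of toluene, at B3LYP-D3(BJ)/def2-SVP, in electronic energy: the two values count as about the same. A third continuum treatment closes the question: the barrier, counted from the complex of the two partners, falls by 1.4 kcal/mol on the way from the gas phase into the SMD (solvation model based on density) continuum model of toluene, at B3LYP-D3(BJ)/def2-SVP, in electronic energy.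

Where does the step lead? The path closes with a -64.3 kcal/mol reaction energy between the minima at the two ends of the path, in electronic energy at B3LYP-D3(BJ)/def2-SVP in the gas phase. The calculation arrives at a -66.7 kcal/mol reaction energy between the minima at the two ends of the path, in electronic energy at ωB97M-V/def2-TZVP//B3LYP-D3(BJ)/def2-SVP in the gas phase. The blind forecast of -62.0 kcal/mol for the reaction energy in electronic energy between the minima at the two ends of the path at ωB97M-V/def2-TZVP//B3LYP-D3(BJ)/def2-SVP in the gas phase was 4.7 kcal/mol too high.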